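Let us put both partners on the board and read what sits where. The first is `[CH2:7]=[CH:1]O`, a two-carbon alkene: C1 carries the hydroxyl group and one hydrogen, and C7 is the terminal methylene end. The second is `[H]/[N:6]=[C:8](\C)[NH2:5]`: the central carbon C8 holds a methyl group and two nitrogens, N6 drawn as the imine nitrogen and N5 drawn as the amino nitrogen that bears H5. The product is `[H]/[N:5]=[C:8](\C)[NH:6][CH2:7][CH2:1]O`. From the drawings we can list what has to happen. N6-C7 forms and H5-C1 forms, while N5-H5 breaks. C1-C7 drops to a single bond, C8-N6 drops to a single bond, and C8-N5 rises to a double bond. Counting around H5, C1, C7, N6, C8 and N5, we get a ring of six reacting atoms.

What would one expect with nothing but these drawings? The forecaster reasoned that the hydroxyl group pushes electron density onto C7, and it reasoned that this carbon must nonetheless accept a nucleophilic nitrogen. It thought that the alkene is unactivated toward nucleophiles and that handing a hydrogen to carbon is intrinsically slow, so it expected a demanding climb. The forecaster argued that the lone pair on N6 is the driving nucleophile, so the new bond to C7 should change before H5 arrives at C1. The forecaster pictured the amidine taking on positive character and C1 taking on carbanion-like character. From that imbalance it expected a path in two stages, with a separate closing phase in which the hydrogen would complete its transfer. The transition state should, in the forecaster's view, be central.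

Now we walk the path, and we need conventions on the board: barriers are counted from the complex of the two partners; unless something else is named they are given in electronic energy, in the gas phase, at B3LYP-D3(BJ)/def2-SVP. Also, charges are IAO charges and bond orders are Wiberg bond orders in the IAO basis.

We stop at a point on the way up and look at the two contacts of the alkene carbons and at the N-H bond of the amidine: 25% into the stretch of the path in which the bonds change, the electronic energy at B3LYP-D3(BJ)/def2-SVP in the gas phase stands at 30.5 kcal/mol above the complex of the two partners; H5-C1 is 1.91 Å long (bond order 0.07), N6-C7 is 2.07 Å long (0.22), N5-H5 is 1.03 Å long (0.83).

Next we keep our eyes on the same three bonds and go on to the top. Where does the top lie? The calculation says that the transition state comes at 53% of the stretch of the path in which the bonds change. There, 53% into the stretch of the path in which the bonds change, the electronic energy at B3LYP-D3(BJ)/def2-SVP in the gas phase stands at 40.5 kcal/mol above the complex of the two partners; H5-C1 is 1.57 Å long (bond order 0.29), N6-C7 is 1.85 Å long (0.55), N5-H5 is 1.17 Å long (0.61).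

For the height of the climb the calculation gives a barrier of 40.5 kcal/mol in electronic energy above the complex of the two partners at B3LYP-D3(BJ)/def2-SVP in the gas phase. Beside it we write the single-point value on the same geometry, a barrier of 45.2 kcal/mol in electronic energy above the complex of the two partners at ωB97M-V/def2-TZVP//B3LYP-D3(BJ)/def2-SVP in the gas phase.

Now we go down the list of what was expected. On the height: the blind forecast of 33.0 kcal/mol for the barrier in electronic energy above the complex of the two partners at B3LYP-D3(BJ)/def2-SVP in the gas phase came out 7.5 kcal/mol too low. On the place of the top: the blind forecast that the transition state would be central does not hold: judged by how far the bond changes have come, the transition state is early. On the form of the path: the forecast that the path would run in two stages does not hold: the path has a single stage. On the sequence: the forecast that N6-C7 would change before H5-C1 along the path has the numbers leaning its way: they put N6-C7 ahead, though not by enough on every measure for a firm call.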